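`[H]/N=[C:4](/C)[O:2][C:5](N)=[CH2:8]`

C4-C8 to make and C4-O2 to break: that is your task in `[H]/N=[C:4](/C)[O:2][C:5](N)=[CH2:8]>>[H]/N=[C:4](/C)[CH2:8][C:5](N)=[O:2]`. The steps of one class all share one pattern of changing bonds between the same elements; in this step a carbon-carbon bond forms, a carbon-oxygen bond breaks, a carbon-oxygen single bond becomes a double bond and a carbon-carbon double bond becomes a single bond; the members are steps that start from one molecule, taken from a public data set and computed anew. Membership goes by the changing bonds and by which of them share an atom, not by what else the molecule bears; the largest member has 10 non-hydrogen atoms. What are you looking at? The reactant is an open chain with O2 as its link, holding C4 on one side and C5 on the other. What sits on C4? A methyl group, and a double bond to an imine nitrogen that bears one hydrogen. What sits on C5? An amino group, and a double bond to C8, a methylene end with two hydrogens. Now count along the chain from C4 through O2 and C5 to C8, and you find the two atoms to be joined three bonds apart. Beside the two bonds you began with, C5-O2 rises to a double bond and C5-C8 drops to a single bond. What shape do the reacting atoms take at the saddle point? There C4, O2, C5 and C8 form a ring of four atoms. And the product? It is a primary amide: C5 now bears the amino group and a double bond to O2. C8 is a methylene between C5 and C4, and C4 holds C8 where it held O2. On geometries from B3LYP-D3(BJ)/def2-SVP throughout: electronic energies in the gas phase, with barriers from the minimum at the reactant end of the path. The barrier of this step: 44.7 kcal/mol at B3LYP/def2-SVP; 44.3 kcal/mol at B3LYP-D3(BJ)/def2-SVP; the move, -0.4 kcal/mol. Its class, 82 steps computed alike, has a median of -0.6 kcal/mol for that change, with eight of ten from -1.8 kcal/mol to -0.1 kcal/mol: this step lies inside that span. A median move of -0.6 kcal/mol is less than the scatter around it: the allowance counts for more than the median; what carries over to a next step computed alike is the barrier at B3LYP/def2-SVP plus the class's median, with an allowance of 1.2 kcal/mol, as an estimate of the barrier at B3LYP-D3(BJ)/def2-SVP: the sum lay that near in eight of ten or more of the steps counted. On this step itself the barrier at B3LYP/def2-SVP lies 0.4 kcal/mol from the one at B3LYP-D3(BJ)/def2-SVP; the median added brings it to 44.1 kcal/mol, 0.2 kcal/mol away: within the allowance. This step is one of the 82 steps counted.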